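I start with the groups. In `C[N-:4][N+:7]#[C:3]C(F)(F)F` the chain runs from N4 through N7 to C3. N4 carries a methyl group and the formal negative charge. N7 carries the formal positive charge and no substituent. C3 carries the trifluoromethyl group. In `CC(C)[C:8](C)=[CH2:9]` the double bond joins C8 and C9. C9 is a bare methylene end. C8 carries a methyl group and an isopropyl group. So one end of the alkene has no substituent and the other end has two.

Now I write the whole step down: `C[N-:4][N+:7]#[C:3]C(F)(F)F.CC(C)[C:8](C)=[CH2:9]>>CC(C)[C@@:8]1(C)[N:4](C)[N:7]=[C:3](C(F)(F)F)[CH2:9]1`.

As drawn, from left to right, this step is a 1,3-dipolar cycloaddition of a nitrile imine to an alkene.

I read the bonds off the drawing. Two bonds form: C3-C9 and N4-C8. C9-C8 drops to a single bond. C3-N7 is drawn triple on one side and double on the other. The drawn product holds a five-membered ring made of C3, C9, C8, N4 and N7, and it carries no formal charges. C3 keeps the trifluoromethyl group, N4 keeps its methyl group, and C8 keeps both of its groups.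

That settles the drawing. What remains open can only come from the calculation, so I fix the terms now: energies are given in electronic energy at B3LYP-D3(BJ)/def2-SVP in the gas phase and a barrier is counted from the complex of the two partners, unless something else is named. For the bonds, by bond order is meant the Wiberg bond order in the IAO basis.

Where does the transition state lie? The transition state lies at 24% of the stretch of the path in which the bonds change. Judged by how far the bond changes have come at the transition state, 19% on average (under 40% early, over 60% late), the transition state is early; the per cent of the stretch says where it lies on the way, which is another measure.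

Now I look at the two new bonds, C3-C9 and N4-C8. At 24% of the stretch of the path in which the bonds change, the electronic energy at B3LYP-D3(BJ)/def2-SVP in the gas phase is 7.0 kcal/mol above the complex of the two partners, with C3-C9 at 2.29 Å (bond order 0.24), N4-C8 at 2.65 Å (0.13).

How high is the barrier? The calculation gives a 7.0 kcal/mol barrier in electronic energy above the complex of the two partners at B3LYP-D3(BJ)/def2-SVP in the gas phase. Beside it stands a 9.9 kcal/mol barrier in electronic energy above the complex of the two partners at ωB97M-V/def2-TZVP//B3LYP-D3(BJ)/def2-SVP in the gas phase.

The path runs in one stage. Do C3-C9 and N4-C8 change together or one after the other? Along the path N4-C8 lags behind C3-C9. Where along the stretch is each of them half changed? C3-C9 is half changed at 38% of the stretch of the path in which the bonds change. N4-C8 is half changed at 58% of that stretch.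

I note that and go back to C3-C9 and N4-C8 once again. At 74% of the stretch of the path in which the bonds change, the electronic energy at B3LYP-D3(BJ)/def2-SVP in the gas phase is 24.3 kcal/mol below the complex of the two partners, with C3-C9 at 1.56 Å (bond order 0.94), N4-C8 at 2.08 Å (0.61).

The point at 74% of that stretch is not the path's end: its energy stands 39.7 kcal/mol above the minimum at the product end of the path. The whole step has a -64.0 kcal/mol reaction energy in electronic energy between the minima at the two ends of the path at B3LYP-D3(BJ)/def2-SVP in the gas phase.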